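Notes to self on what "the barrier" means, using the cycloaddition `CO[CH:3]=[C:2]=O.C1C[CH:9]=[CH:6]O1>>CO[C@@H:3]1[C:2](=O)[C@@H:6]2OCC[C@H:9]12`.

Start from the drawings. In `CO[CH:3]=[C:2]=O`, C3 carries a methoxy group and one hydrogen, and C2 is the central carbon, doubly bonded to C3 on one side and to the terminal oxygen on the other. In `C1C[CH:9]=[CH:6]O1`, C6 sits next to the ring oxygen and C9 next to a ring methylene; the ring as drawn has five members. In `CO[C@@H:3]1[C:2](=O)[C@@H:6]2OCC[C@H:9]12` the bonds C3-C9 and C2-C6 are new bonds, C3-C2 drops to a single bond and C6-C9 drops to a single bond. A four-membered ring with a carbonyl group ends up fused onto the five-membered one.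

There is one saddle point here. How high is it, in which kind of energy, and counted from where?

Convention before any number: what follows is electronic energy at ωB97M-V/def2-TZVP on geometries from B3LYP-D3(BJ)/def2-SVP in the gas phase wherever nothing else is named, with each barrier counted from the separated molecules. On that footing the calculation gives a barrier of 15.8 kcal/mol in electronic energy above the separated molecules at ωB97M-V/def2-TZVP//B3LYP-D3(BJ)/def2-SVP in the gas phase.

Now walk through the kinds of energy, keeping the same zero. Zero-point energy is the vibrational energy that a molecule keeps even in its lowest vibrational state, so every stationary point carries its own amount. With it included the step has a barrier of 17.4 kcal/mol in electronic energy with zero-point energy above the separated molecules at ωB97M-V/def2-TZVP//B3LYP-D3(BJ)/def2-SVP in the gas phase. Next on the ladder is a barrier of 16.6 kcal/mol in enthalpy above the separated molecules at ωB97M-V/def2-TZVP//B3LYP-D3(BJ)/def2-SVP in the gas phase. How far does free energy move things? At the level of the geometries, going from electronic energy to free energy (harmonic, 1 atm) at B3LYP-D3(BJ)/def2-SVP in the gas phase raises the barrier, counted from the separated molecules, by 14.7 kcal/mol. The single-point ladder then shows a barrier of 30.5 kcal/mol in free energy (harmonic, 1 atm) above the separated molecules at ωB97M-V/def2-TZVP//B3LYP-D3(BJ)/def2-SVP in the gas phase. With the other handling of the soft vibrations I get a barrier of 30.7 kcal/mol in free energy (low modes after Grimme, 1 atm) above the separated molecules at ωB97M-V/def2-TZVP//B3LYP-D3(BJ)/def2-SVP in the gas phase. Changing the standard state leads to a barrier of 28.6 kcal/mol in free energy (harmonic, 1 M) above the separated molecules at ωB97M-V/def2-TZVP//B3LYP-D3(BJ)/def2-SVP in the gas phase.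

Second question: from where do I count? With the other starting point, the same saddle point has a barrier of 19.9 kcal/mol in electronic energy above the complex of the two partners at ωB97M-V/def2-TZVP//B3LYP-D3(BJ)/def2-SVP in the gas phase. In free energy the corresponding entry is a barrier of 24.1 kcal/mol in free energy (harmonic, 1 atm) above the complex of the two partners at ωB97M-V/def2-TZVP//B3LYP-D3(BJ)/def2-SVP in the gas phase. How far apart do the two zeros lie at the level of the geometries? There, counted from the complex of the two partners the barrier in electronic energy at B3LYP-D3(BJ)/def2-SVP in the gas phase is 5.6 kcal/mol higher than counted from the separated molecules. The depth of the complex is no sharp number here: in a double-zeta basis close partners borrow each other's basis functions, and that lowers both the complex and the transition state by a few kcal/mol against the separated molecules.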